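Which bonds change in `FC(F)[C:3]#[N+:2][S-:4].CC[C:6]#[C:9]C(=O)OC>>CC[c:6]1[s:4][n:2][c:3](C(F)F)[c:9]1C(=O)OC`, and how far does the barrier of this step depend on the kind of calculation?

Two bonds have to be made, C3-C9 and S4-C6, and the two triple bonds, C3-N2 and C9-C6, have to give up bond order. As drawn, from left to right, this step is a 1,3-dipolar cycloaddition of a nitrile sulfide to an alkyne.

Start with the nitrile sulfide `FC(F)[C:3]#[N+:2][S-:4]`. Its reacting unit is the chain of three atoms S4, N2 and C3. S4 carries the formal negative charge and N2 the formal positive charge. N2 is joined to S4 by a single bond and to C3 by a triple bond. C3 also carries a difluoromethyl group, which stays attached throughout. The two ends of this chain, S4 and C3, are the atoms that take on new partners.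

Now the alkyne `CC[C:6]#[C:9]C(=O)OC`. C6 and C9 are the two carbons of its triple bond, and neither bears a hydrogen. C6 carries an ethyl group. C9 carries a methyl ester group, attached through the carbonyl carbon. The two ends of the alkyne are therefore different, and the reaction as drawn pairs them in one definite way: C9 goes with C3, and C6 goes with S4.

What is new in the product, `CC[c:6]1[s:4][n:2][c:3](C(F)F)[c:9]1C(=O)OC`, is a five-membered ring of S4, N2, C3, C9 and C6, closed by the new C3-C9 and S4-C6 bonds. The formal charges on N2 and S4 are gone. C3 now bears the difluoromethyl group and C9, C9 bears the ester group, and C6 bears the ethyl group and S4.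

Barriers from the complex of the two partners, in electronic energy, in the gas phase, on geometries optimised at B3LYP-D3(BJ)/def2-SVP. Counted from the separated molecules this step's barrier at B3LYP-D3(BJ)/def2-SVP is 0.5 kcal/mol: the two first bind to a complex 11.7 kcal/mol below them, and it is from that complex that the climb to the saddle point starts; so the barriers here count from it. One caution: in a basis of this size each partner borrows the other's basis functions once the two are close, which lowers the complex and the transition state by a few kcal/mol against the separated molecules (basis-set superposition). At B3LYP-D3(BJ)/def2-SVP this step's barrier is 12.2 kcal/mol, at ωB97M-V/def2-TZVP 13.2 kcal/mol: a move by +1.0 kcal/mol. That move has a median of +2.1 kcal/mol in its class (363 steps computed alike) and runs from +0.8 kcal/mol to +3.1 kcal/mol in eight of ten: this step lies inside that span. Add the class's median to a barrier at B3LYP-D3(BJ)/def2-SVP: in eight of ten or more of these steps the sum lay within 1.3 kcal/mol of the barrier at ωB97M-V/def2-TZVP; on a next step of the class allow for as much. On this step itself 12.2 kcal/mol with the median added gives 14.3 kcal/mol, 1.1 kcal/mol from the 13.2 kcal/mol at ωB97M-V/def2-TZVP: within that allowance; taken as it is, the barrier at B3LYP-D3(BJ)/def2-SVP misses that at ωB97M-V/def2-TZVP by 1.0 kcal/mol; this step is itself among the 363 steps counted.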